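`O=c1o[cH:5][cH:6][cH:9][c:3]1F.COB(OC)[C:8]#[CH:2]>>COB(OC)[C:8]1=[CH:2][C@@H:5]2OC(=O)[C@@:3]1(F)[CH:9]=[CH:6]2`

`O=c1o[cH:5][cH:6][cH:9][c:3]1C(F)(F)F.COB(OC)[C:8]#[CH:2]>>COB(OC)[C:8]1=[CH:2][C@H:5]2OC(=O)[C@:3]1(C(F)(F)F)[CH:9]=[CH:6]2`

One class holds both reactions shown: taken from left to right as drawn, either one is a Diels-Alder reaction of a 2-pyrone with an alkyne.

One group separates the two starting pyrones: the fluoro member has a fluorine atom on C3, and the trifluoromethyl member has a trifluoromethyl group there, attached through its carbon. The left-hand side of each reaction holds two molecules, a six-membered pyrone ring and an alkyne bearing a dimethoxyboryl group. In the pyrone, C5 is joined to the ring oxygen and C3 to the carbonyl carbon. In the alkyne, C8 carries the boron and C2 carries a hydrogen. The right-hand side of each reaction holds one bridged molecule: a new six-membered ring of carbon atoms, spanned by the carbonyl carbon and the ring oxygen. Two bonds are present on the right-hand side that the left-hand side lacks: C3-C8 forms, and C5-C2 forms. No pair of bonded atoms is parted completely. C8-C2 drops to a double bond, C3-C9 and C6-C5 each drop to a single bond, and C9-C6 rises to a double bond. In both members and on both sides, the changed group sits directly on C3, an atom whose bonds change. On the left-hand side, C3 is a ring carbon double-bonded to C9; on the right-hand side, it is the carbon that holds the new bond to C8.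

Right-hand side less left-hand side, taken between the separate, relaxed molecules of the two sides: that is either member's reaction energy; two reaction energies within 1.0 kcal/mol of each other are too close to call; otherwise the more negative one is named as the lower; gas phase and electronic energy are common to the four reaction energies; the structures of reactants and products were optimised once, at B3LYP-D3(BJ)/def2-SVP, and both levels use them.

At B3LYP-D3(BJ)/def2-SVP the fluoro member shows a reaction energy of -35.7 kcal/mol, the trifluoromethyl member one of -33.3 kcal/mol, so that the fluoro member lies 2.4 kcal/mol lower.

The fluoro member's reaction energy at ωB97M-V/def2-TZVP amounts to -36.8 kcal/mol, the trifluoromethyl member's to -34.4 kcal/mol, so that the fluoro member lies 2.4 kcal/mol lower.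

On paper, the trifluoromethyl member's reaction forwards and the fluoro member's backwards add up to an exchange, whose energy is the trifluoromethyl member's reaction energy less the fluoro member's.

Between B3LYP-D3(BJ)/def2-SVP and ωB97M-V/def2-TZVP the shifts in reaction energy are -1.1 kcal/mol for the fluoro member, -1.1 kcal/mol for the trifluoromethyl member: the difference stays at +2.4 kcal/mol, the same to the tenth.

For this class the count runs over 550 pairs, which draw on 320 reactions: signs aside, the median is 2.0 kcal/mol for a reaction energy's shift and 0.4 kcal/mol for a difference's change, and 0.9 kcal/mol bounds the change in eight pairs out of ten; a lower member can be named at B3LYP-D3(BJ)/def2-SVP in 430 pairs: at ωB97M-V/def2-TZVP the same member is lower in 405, the other in none, and the call is too close in 25; this pair is one of the pairs counted for the class.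

If a further pair from the class is to be judged, estimate the difference at ωB97M-V/def2-TZVP by the one at B3LYP-D3(BJ)/def2-SVP; eight times out of ten the two lie within 0.9 kcal/mol; the lower member stays the lower in 405 of 430 pairs that can be ranked; single reaction energies are shifted at least twice as much, 2.0 kcal/mol against 0.4 kcal/mol in the median; agreement between the two settings is counted; the accuracy of either level is a separate matter.

The rule holds exactly here: the difference is the same to the tenth at both settings; at B3LYP-D3(BJ)/def2-SVP as at ωB97M-V/def2-TZVP, the lower reaction energy belongs to the fluoro member.

How often such an estimate holds was counted on some computed cases of the class; for further cases it may hold less often.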